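A: The forecaster's first thought on seeing `[H]/N=[C:8]1\[CH2:6][N:1]=[C:3](C)[CH2:2]1` was that the ring should simply come apart again, the way a ring built from a three-atom piece and a two-atom piece would.
B: Let me read the structure for myself. A ring of five atoms: N1, C3, C2, C8, C6. N1 is double-bonded to C3, and C3 carries the methyl group. C8 carries the imine outside the ring. C2 and C6 are the methylene groups.
A: Yes. C2-C3 breaks and C6-C8 breaks. One fragment holds C6, N1 and C3, drawn as `[CH2:6]=[N+:1]=[C-:3]C`. The other holds C2, C8 and the imine nitrogen, drawn as `[CH2:2]=[C:8]=N`.
B: What did the forecaster make of those two fragments?
A: The forecaster judged that both would lie high in energy above the closed ring. It reasoned that the three-atom fragment is charge-separated and that the methyl group would steady it only weakly. The cumulene was thought to be costly as well.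
B: And from that, where was the transition state expected?
A: The forecaster concluded that the transition state should come late, with both breaking bonds already long. It reasoned that the barrier should then lie close to the reaction energy.
B: Were the two bonds expected to stretch alike?
A: The forecaster expected C2-C3 to be the longer of the two. It argued that the negative charge growing on C3 could spread over N1 toward C6. It thought that C6-C8 would trail somewhat.
B: Then to the computed geometry. Where do the two bonds start out?
A: The optimised ring has a C2-C3 distance of 1.52 Å at the reactant end of the path and a C6-C8 distance of 1.53 Å.
B: And C2-C3 at the saddle point?
A: There the calculation finds a C2-C3 distance of 2.50 Å at the transition state. On that distance, the forecast of 2.30 Å for C2-C3 came out 0.20 Å too short.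
B: The other bond?
A: The same structure shows a C6-C8 distance of 2.41 Å. The forecast of 2.15 Å for C6-C8 came out 0.26 Å too short.
B: Side by side, how do the two compare?
A: C6-C8 at the transition state, 2.41 Å, is shorter than C2-C3, 2.50 Å.
B: Lengths are one measure. What do the bond orders say, and how are they defined?
A: A word on definitions: by bond order is meant the Wiberg bond order in the IAO basis, by charge the IAO charge, at B3LYP-D3(BJ)/def2-SVP. In those terms, the bond order of C2-C3 at the transition state, 0.23, and that of C6-C8, 0.25, are about the same.
B: What about the bonds that stay within each fragment?
A: The saddle point carries a bond order of 1.60 for C2-C8 at the transition state and a bond order of 1.38 for C6-N1.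
B: How much of the way is that for the breaking bonds?
A: C2-C3 has covered 78% of the way to its product bond order, and C6-C8 has covered 74% of the way to its product bond order. The calculation also reports a synchronicity of 0.98 at the transition state.
B: Does the path show any pause between the two breaks?
A: Along the path the bonds change in one stage.
B: Which brings us to the placement of the saddle point.
A: As for its place on the path, the blind forecast that the transition state would be late holds: the saddle point is late.
B: Is it a proper saddle point?
A: It has a single imaginary frequency of 431i cm-1.
B: Now the energies. Under which convention are they given?
A: The convention comes once: unless something else is named, an energy here is an electronic energy at ωB97M-V/def2-TZVP on geometries from B3LYP-D3(BJ)/def2-SVP in the gas phase, and a barrier is counted from the minimum at the reactant end of the path.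
B: How do the two ends of the path stand against each other?
A: The computed result is a reaction energy in electronic energy between the minima at the two ends of the path at ωB97M-V/def2-TZVP//B3LYP-D3(BJ)/def2-SVP in the gas phase that comes to 81.1 kcal/mol.
B: And the climb to the saddle point?
A: The step has a barrier in electronic energy above the minimum at the reactant end of the path at ωB97M-V/def2-TZVP//B3LYP-D3(BJ)/def2-SVP in the gas phase that comes to 98.8 kcal/mol. At this level, the barrier lies further above the reaction energy than the forecaster expected.
B: What became of the forecaster's figure?
A: For the height, the blind forecast of 50.0 kcal/mol for the barrier in electronic energy above the minimum at the reactant end of the path at ωB97M-V/def2-TZVP//B3LYP-D3(BJ)/def2-SVP in the gas phase came out 48.8 kcal/mol too low.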